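In `N#C[C:5]#[N+:3][O-:7].c1ccc(/[CH:4]=[N:1]/C2CC2)cc1>>N#C[C:5]1=[N:3][O:7][C@@H:4](c2ccccc2)[N:1]1C1CC1` the bonds to be made are C5-N1 and O7-C4. Nothing has to break outright. C5-N3 is drawn as a triple bond in `N#C[C:5]#[N+:3][O-:7]` and as a double bond in `N#C[C:5]1=[N:3][O:7][C@@H:4](c2ccccc2)[N:1]1C1CC1`, and N1-C4 drops to a single bond. C5 carries the cyano group, N3 a formal positive charge and O7 a formal negative charge; C4 carries the phenyl group and N1 the cyclopropyl group. The new ring runs C5, N3, O7, C4, N1 and back to C5.

As drawn, from left to right, this step is a 1,3-dipolar cycloaddition of a nitrile oxide to an imine.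

Where do the structures come from? The saddle point and the minima on both sides were optimised at B3LYP-D3(BJ)/def2-SVP. Every other level named below is a single-point energy on those structures.

How high is the saddle point at the level of the geometries? The setting, unless another is named: electronic energy, B3LYP-D3(BJ)/def2-SVP, the gas phase, with a barrier measured from the separated molecules. The calculation finds a barrier of 7.1 kcal/mol at B3LYP-D3(BJ)/def2-SVP in the gas phase, in electronic energy, above the separated molecules.

What do the other levels give for this saddle point? Take them by name, one functional after another and, within a functional, one basis set after another. The neighbour of the geometry's own level comes first, and there the step has a barrier of 8.6 kcal/mol at B3LYP-D3(BJ)/def2-TZVP//B3LYP-D3(BJ)/def2-SVP in the gas phase, in electronic energy, above the separated molecules. The next functional enters with a barrier of 10.0 kcal/mol at M06-2X/6-31G(d)//B3LYP-D3(BJ)/def2-SVP in the gas phase, in electronic energy, above the separated molecules. Its second basis set brings a barrier of 12.8 kcal/mol at M06-2X/def2-TZVP//B3LYP-D3(BJ)/def2-SVP in the gas phase, in electronic energy, above the separated molecules. The remaining level comes out with a barrier of 9.8 kcal/mol at ωB97X-D/def2-SVP//B3LYP-D3(BJ)/def2-SVP in the gas phase, in electronic energy, above the separated molecules.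

And the two ends of the step, how do they lie at each level? The geometry's own level has a -33.1 kcal/mol reaction energy at B3LYP-D3(BJ)/def2-SVP in the gas phase, in electronic energy, between the separate, relaxed molecules of the two sides. Its neighbour has a -30.0 kcal/mol reaction energy at B3LYP-D3(BJ)/def2-TZVP//B3LYP-D3(BJ)/def2-SVP in the gas phase, in electronic energy, between the separate, relaxed molecules of the two sides. The next entry is a -45.0 kcal/mol reaction energy at M06-2X/6-31G(d)//B3LYP-D3(BJ)/def2-SVP in the gas phase, in electronic energy, between the separate, relaxed molecules of the two sides. Then comes a -39.8 kcal/mol reaction energy at M06-2X/def2-TZVP//B3LYP-D3(BJ)/def2-SVP in the gas phase, in electronic energy, between the separate, relaxed molecules of the two sides. The remaining level closes the list of ends with a -42.6 kcal/mol reaction energy at ωB97X-D/def2-SVP//B3LYP-D3(BJ)/def2-SVP in the gas phase, in electronic energy, between the separate, relaxed molecules of the two sides.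

How large is the step from the geometry's own level to each of the others, for the barrier? Taking the levels in the same order, in electronic energy in the gas phase, the change from B3LYP-D3(BJ)/def2-SVP to B3LYP-D3(BJ)/def2-TZVP//B3LYP-D3(BJ)/def2-SVP raises the barrier, counted from the separated molecules, by 1.5 kcal/mol. For the next one, in electronic energy in the gas phase, the change from B3LYP-D3(BJ)/def2-SVP to M06-2X/6-31G(d)//B3LYP-D3(BJ)/def2-SVP raises the barrier, counted from the separated molecules, by 2.9 kcal/mol. With the second basis set of that name, in electronic energy in the gas phase, the change from B3LYP-D3(BJ)/def2-SVP to M06-2X/def2-TZVP//B3LYP-D3(BJ)/def2-SVP raises the barrier, counted from the separated molecules, by 5.7 kcal/mol. For the remaining level, in electronic energy in the gas phase, the change from B3LYP-D3(BJ)/def2-SVP to ωB97X-D/def2-SVP//B3LYP-D3(BJ)/def2-SVP raises the barrier, counted from the separated molecules, by 2.7 kcal/mol.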